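What changes between the two sides of `COc1ccc(/[N:1]=[CH:4]/[O:5][C:8](C)=O)cc1>>COc1ccc([N:1]([CH:4]=[O:5])[C:8](C)=O)cc1`?

The bond N1-C8 has to be made, and the bond O5-C8 has to be broken. As drawn, from left to right, this step is a Mumm rearrangement. On the left stands one open-chain molecule, built on a benzene ring with a methoxy group para to N1. N1 is double-bonded to C4, a carbon with one hydrogen, and C4 is singly bonded to O5. O5 carries an acetyl group through C8, the carbonyl carbon of that group. On the right stands one molecule again, an imide, in which N1 holds the aryl ring, a formyl group and the acetyl group. The two molecules are isomers, and neither has a formal charge. N1, C4 and O5 form a chain of three atoms, and C8 is bonded to its O5 end on the left and to its N1 end on the right. Inside that chain, C4-N1 drops to a single bond and C4-O5 rises to a double bond, which makes C4 the formyl carbon and O5 the formyl oxygen. N1 has two bonded neighbours on the left and three on the right, while O5 has two on the left and one on the right.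

The class is one in which one molecule becomes another; a single level serves throughout, B3LYP-D3(BJ)/def2-SVP in the gas phase, for geometries and harmonic frequencies too; a reaction energy here is the product side's energy less the reactant side's, taken between the reactant and the product, each at its lowest located minimum. The electronic reaction energy of this step, -18.3 kcal/mol, becomes -17.8 kcal/mol with zero-point energy: the correction amounts to +0.5 kcal/mol. The correction is a change in zero-point energy, the energy that every vibration keeps even at absolute zero: as many molecules leave as entered, and what changes is how stiff the vibrations are. Over 14,077 computed steps of every class in which one molecule becomes another (up to 26 non-hydrogen atoms), the correction has a median of 0.0 kcal/mol, and four in five lie between -0.9 kcal/mol and +1.8 kcal/mol; so a step of no known class is estimated by its electronic reaction energy unchanged, with 1.8 kcal/mol as the margin. Within the class, over 147 counted steps, the correction has its median at +0.9 kcal/mol; +0.4 kcal/mol to +1.1 kcal/mol holds four of five; this step's own correction lies inside that range. The finer rule puts the reaction energy with zero-point energy of a further step of the class at its electronic reaction energy plus 0.9 kcal/mol, margin 0.5 kcal/mol (how far that range reaches from its median); it is the correction's spread that the margin measures: how accurate the reaction energy is at this level is another matter. On this step the coarser rule adds nothing: -18.3 kcal/mol against -17.8 kcal/mol computed, 0.5 kcal/mol apart, inside the coarser rule's margin of 1.8 kcal/mol. The class's rule, worked likewise: -18.3 kcal/mol plus 0.9 kcal/mol gives -17.4 kcal/mol, 0.4 kcal/mol from the computed -17.8 kcal/mol, inside the class's margin of 0.5 kcal/mol; on this step the class's rule is the closer of the two.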